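What can anyone make of this pair of molecules, `[n:5]1[n:1][c:2](C)[n:3][n:6][c:7]1-c1ccc(cc1)C(=O)N[C@]1(C[C@@H](C1)CCC(O)=O)C(=O)O.[C@H]12CC[C@H](C1)[CH:9]=[CH:8]2>>c1c([C@:7]23[N:5]=[N:1][C@@:2]([N:3]=[N:6]2)(C)[C@@H:9]2[C@H:8]3[C@@H]3C[C@H]2CC3)ccc(C(=O)N[C@]2(C[C@H](CCC(=O)O)C2)C(=O)O)c1`?

The forecaster pictured the substrate as the electron-poor partner and the norbornene double bond as the electron-rich one. The forecaster thought that the ring carbons C2 and C7 would act as the two ends of a diene. The forecaster saw the drawings, the bonds that change, the method and the questions, but no number.

What do the drawn structures demand of the step? The reacting ring of the substrate has six atoms, four of them nitrogen. Two bonds form, C7-C8 and C2-C9. C8-C9, the one double bond of the norbornene, turns into a single bond. In the product, N3-N6 and N5-N1 are double bonds, and C2 and C7 each have four neighbours. The reaction is a cycloaddition of an alkene to a tetrazine, as far as the bicycle that still holds nitrogen.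

How high should the barrier be? The forecaster reasoned that the raised highest occupied orbital of the norbornene and the low-lying empty orbital of the tetrazine would ease the step. The forecaster argued that contact between the partners in the gas phase would add to the barrier. The forecaster expected the tetrazine ring to have to pucker at a further cost.

Which new bond should be the shorter at the transition state? The forecaster reasoned that the two ends of the tetrazine would differ. The forecaster thought that pyramidalising C2 would cost little beside its small methyl group. The forecaster argued that pyramidalising C7 would break the conjugation with its aryl ring. The forecaster reasoned that this change would also bring that ring closer to the norbornene. The forecaster expected the aryl group to stabilise the density and spin developing at C7 and so keep that carbon flatter. The forecaster concluded that C2-C9 should be somewhat shorter than C7-C8.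

What does the calculation say to all this? The neural network potential OrbMol v2 yielded energies and coordinates. The potential approximates ωB97M-V/def2-TZVPD. A small network trained on similar steps at the potential's target DFT level corrected both geometries and energies. Numbers mean gas-phase electronic energy, counted from the complex of the two partners.

How high is the climb? The computation shows a 15.2 kcal/mol barrier. The blind guess of 16.0 kcal/mol for the barrier lay 0.8 kcal/mol too high. The step as drawn comes with a -21.8 kcal/mol reaction energy, from one end of the path to the other. The start is one located arrangement of the partners, in one conformer, which need not be the lowest.

Bond orders (Wiberg) and charges were taken from GFN2-xTB. How far have the bonds changed at the saddle point? The two forming bonds appear as C7-C8 with a bond order of 0.26 in the transition state and C2-C9 with a bond order of 0.30. The double bond of the norbornene appears as C8-C9 with a bond order of 1.52. Around C7 the ring has N6-C7 with a bond order of 1.22 and C7-N5 with a bond order of 1.25. Around C2 it has C2-N3 with a bond order of 1.22 and C2-N1 with a bond order of 1.25. The two nitrogen-nitrogen bonds appear as N3-N6 with a bond order of 1.55 and N5-N1 with a bond order of 1.51.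

One question remains: how long are the two new bonds? In their finished form they are C7-C8 at 1.56 Å in the path's last minimum and C2-C9 at 1.55 Å at the product end of the path. The saddle point shows C7-C8 of length 2.20 Å. The guess of 2.26 Å for C7-C8 proved 0.06 Å too long. The other forming bond appears as C2-C9 at 2.15 Å in the transition structure. The guess of 2.17 Å for C2-C9 proved 0.02 Å too long.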